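`COc1c(cc2c(c(N)[n:9]c(N3[C@@H]4CCCC[C@@H:3]4[N:10]([CH2:6]C3)[C:8](=[O:1])[c:5]3[nH:2]cc[cH:7]3)[n:4]2)c1)OC`

A quinazoline, a benzene ring fused to a pyrimidine ring that contains N4 and N9, forms the core of this molecule. Methoxy groups sit on neighbouring carbons of its benzene ring, and an amino group sits on the carbon beside N9. The carbon between N4 and N9 is bonded to a nitrogen of a piperazine ring, which is fused to a cyclohexane ring at C3. The other piperazine nitrogen, N10, is bonded to the carbonyl carbon C8, and C8 to C5 of a pyrrole ring whose nitrogen bears H2.

`COc1c(cc2c(c(N)[n:9]c(N3[C@@H]4CCCC[C@@H:3]4[N:10]([CH2:6]C3)[C:8](=[O:1])[c:5]3[nH:2]cc[cH:7]3)[n:4]2)c1)OC`

The moving part is C8-N10. The motion is a turn around the bond from carbon to nitrogen in a tertiary amide. On this axis N10 holds C3 and C6, while C8 holds O1 and C5. The neural network potential OrbMol v2 yielded energies and structures.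

A forecaster was given the drawing, the type of step and a note on the start, and no number. The forecaster judged the start the more comfortable form, with branched C3 beside O1, as oxygen is a smaller neighbour than a ring. At the end the methine and its cyclohexane ring would press against the pyrrole, though the flexible saturated ring would absorb part of the penalty. The barrier was judged well below that of a simple dialkyl amide, as the electron-rich pyrrole competed with N10 in donating to the carbonyl. At the transition state N10 was pictured as pyramidal, with H2 perhaps leaning toward its lone pair. The gas phase, the forecaster added, gave the polar starting form no extra comfort. The axis was taken to stretch toward a single bond.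

C3 and C6 trade places: C3 is on the side of O1 in the form it leaves, C6 in the form it reaches. The torsion angle O1-C8-N10-C6 is about 150° in the form it leaves, 72° in the transition structure and about 15° in the form it reaches, and the torsion angle O1-C8-N10-C3 is about -10° in the form it leaves, -63° at the saddle point and about -160° in the form it reaches. At the saddle point both groups on N10 lean toward O1, one on each face of the carbonyl plane. What happens along the axis? C8-N10 goes from 1.38 Å in the form it leaves to 1.44 Å in the transition structure and to 1.37 Å in the form it reaches. The guess for the axis at the transition state, 1.45 Å, came out 0.01 Å too long. The sum of the three bond angles at N10 is 358° in the form it leaves, about 345° in the transition structure and 360° in the form it reaches. C8-O1 moves from 1.22 Å in the form it leaves to 1.21 Å in the transition state and to 1.22 Å in the form it reaches, and C8-C5 is 1.48 Å in the form it leaves, 1.46 Å at the saddle point and 1.49 Å in the form it reaches. C8-C5 turns as well on the way: the departure from flat about C8-C5 is about 30° in the form it leaves, about 10° at the saddle and about 45° in the form it reaches. The contact H2···N4 passes from 3.7 Å in the form it leaves to 2.2 Å in the transition state and to 2.0 Å in the form it reaches, and H2···N9 runs from 2.2 Å through 3.2 Å at the saddle to 3.9 Å. OrbMol v2 stands in for ωB97M-V with def2-TZVPD. The energies of these geometries follow. Counting starts at the starting form, with gas-phase electronic energy. The path crosses a saddle point 7.7 kcal/mol above the start. The path was followed from one starting conformer. On the barrier the forecaster gave 13.5 kcal/mol, which is 5.8 kcal/mol too high. Counted from the start, the final form is 3.1 kcal/mol lower, which leaves a return barrier of 10.8 kcal/mol. The forecast of 1.0 kcal/mol for end minus start ended up 4.1 kcal/mol too high. Only one of the two paths over the top was calculated.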